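Let us put the step on the board: `COC1=[CH:6][C@@H:10]2[N:8]=[N:1][C@@:3]1(C(C)(C)C)[N:2]=[N:7]2>>COc1[c:3](C(C)(C)C)[n:1][n:8][cH:10][cH:6]1.[N:7]#[N:2]`.

The forecaster thought of the bridge straight away: N2 and N7 should leave as a nitrogen molecule, and the six-membered ring left behind should become aromatic. The step drawn here, read from left to right, is a retro-Diels-Alder loss of dinitrogen from the bicyclic adduct of an azine and an alkyne.

Before we go on, let us read the bicycle carefully off the board. C3 and C10 are the bridgeheads, and three bridges of two atoms each join them: N1 with N8, N2 with N7, and the methoxy-bearing carbon with C6. C3 is quaternary; it carries the tert-butyl group and is bonded to N1, N2 and the methoxy-bearing carbon. C10 carries one hydrogen and is bonded to N7, N8 and C6. Two bonds break, C3-N2 and N7-C10, and N2-N7 ends as the triple bond of dinitrogen.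

Now the forecaster's argument about the two bridgeheads. The forecaster reasoned that the tert-butyl group on C3 and the push of the adjacent methoxy-bearing double bond would stretch C3-N2 furthest. With only a hydrogen on C10, N7-C10 was expected to trail somewhat. Both bonds should stay partly bonded at the transition state. The forecaster judged the driving force to be enormous. It reasoned that such a driving force would bring the transition state early on the path. It pictured the bridge nitrogens only beginning to depart. It expected a correspondingly low barrier, and it thought that the tert-butyl group at the bridgehead should lower that barrier further.

Let us see what the calculation makes of all this. The setting, unless another is named: free energy (low modes after Grimme, 1 M), ωB97M-V/def2-TZVP//B3LYP-D3(BJ)/def2-SVP, the gas phase, with a barrier measured from the reactant at its lowest located minimum.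

We begin with the saddle point itself, which has a single imaginary frequency of 404i cm-1, and the path runs in one stage. Next we write the two breaking bonds on the board. At the start of the path we read a C3-N2 distance of 1.53 Å at the reactant end of the path and an N7-C10 distance of 1.52 Å.

Now we move to the saddle point and take the quaternary side. The optimised structure has a C3-N2 distance of 1.69 Å at the transition state. The forecast of 2.03 Å for C3-N2 proved 0.34 Å too long. On the side of the hydrogen-bearing bridgehead we find an N7-C10 distance of 1.68 Å. The forecast of 1.88 Å for N7-C10 proved 0.20 Å too long.

Next we ask how far these two bonds have come. The bond orders are of Wiberg's kind, in the IAO basis and the charges are IAO charges, at B3LYP-D3(BJ)/def2-SVP. The saddle point carries a C3-N2 bond order of 0.71 at the transition state and an N7-C10 bond order of 0.72. On average the two breaking bonds stand at 22% of their change in bond order. The blind forecast that the transition state would be early holds: this is an early transition state.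

Let us compare the two bonds directly. At the transition state, N7-C10 and C3-N2 are about equally far along, with a synchronicity of 1.00 at the transition state. Along the path N7-C10 and C3-N2 change together. The motion at the saddle point divides like this: C3-N2 makes up 43% of the stretching of the two breaking bonds in the imaginary mode, and N7-C10 makes up 57% of the stretching of the two breaking bonds in the imaginary mode.

What about the remaining bonds? The departing pair of nitrogens shares an N2-N7 bond order of 2.19 at the transition state. Around the ring we note an N8-N1 bond order of 1.82, a C3-N1 bond order of 1.03 and a C10-N8 bond order of 1.04, and the carbon side of the ring has a C10-C6 bond order of 1.09.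

The atoms of the leaving bridge deserve a glance as well. For the one bonded to C3 we have N2 with a charge of -0.09 e at the reactant end of the path and N2 with a charge of -0.06 e at the transition state. For its partner we have N7 with a charge of -0.08 e at the reactant end of the path and N7 with a charge of -0.05 e at the transition state.

That leaves the energies, and we take the whole step before its climb. Between the two sides the calculation places a reaction energy of -73.0 kcal/mol between the separate, relaxed molecules of the two sides, in free energy (low modes after Grimme, 1 M) at ωB97M-V/def2-TZVP//B3LYP-D3(BJ)/def2-SVP in the gas phase. For the height of the saddle point we write down a barrier that comes to 1.4 kcal/mol above the reactant at its lowest located minimum, in free energy (low modes after Grimme, 1 M) at ωB97M-V/def2-TZVP//B3LYP-D3(BJ)/def2-SVP in the gas phase. The blind forecast of 11.0 kcal/mol for the barrier in free energy (low modes after Grimme, 1 M) above the reactant at its lowest located minimum at ωB97M-V/def2-TZVP//B3LYP-D3(BJ)/def2-SVP in the gas phase proved 9.6 kcal/mol too high.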